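`COc1ccc([C:4]#[N+:9][CH2-:1])cc1.FC(F)(F)[C:6]#[N:8]`

A para-methoxyphenyl group stands on C4 and a trifluoromethyl group on C6 in the step drawn as `COc1ccc([C:4]#[N+:9][CH2-:1])cc1.FC(F)(F)[C:6]#[N:8]>>COc1ccc([C:4]2=[N:9][CH2:1][N:8]=[C:6]2C(F)(F)F)cc1`. The step drawn here, read from left to right, is a 1,3-dipolar cycloaddition of a nitrile ylide to a cyano group. The left side holds two molecules. One, `[CH2-:1][N+:9]#[C:4]c1ccc(OC)cc1`, is the nitrile ylide: a chain of the three atoms C4, N9 and C1, with a triple bond between C4 and N9, a formal positive charge on N9 and a formal negative charge on C1, the methylene end with its two hydrogens. The other, `[N:8]#[C:6]C(F)(F)F`, has a cyano group made up of C6 and N8, joined by a triple bond. The right side holds one molecule, `COc1ccc([C:4]2=[N:9][CH2:1][N:8]=[C:6]2C(F)(F)F)cc1`, which has no formal charge on any atom. Two bonds form: C4-C6 joins the ylide carbon that bears the aryl ring to the cyano carbon, and C1-N8 joins the methylene carbon to the cyano nitrogen. These new bonds close a five-membered ring of C4, N9, C1, N8 and C6. No bond of the left side is gone on the right, but neither triple bond remains: C6-N8 is a double bond in the product, and C4 and N9 are joined by a double bond there. The two ring carbons that bear the aryl and trifluoromethyl groups are now neighbours, and C1 is the one saturated ring atom.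

Each reaction energy is the difference between the separate, relaxed molecules of the two sides: what the product side has, less what the reactant side has; throughout this class two molecules become one; geometries, harmonic frequencies and energies are all computed at B3LYP-D3(BJ)/def2-SVP in the gas phase. This step's reaction energy is -70.4 kcal/mol in electronic energy and -65.2 kcal/mol with zero-point energy: a correction of +5.2 kcal/mol. Zero-point energy is what vibrations hold even at absolute zero, and the correction is its change from the reactant side to the product side; where two molecules join, part of their translation and rotation turns into new vibrations, which add to the product side's zero-point energy. For the 30,156 computed steps of whatever class in which two molecules become one, the largest with 28 non-hydrogen atoms, the median correction is +4.5 kcal/mol, four in five from +3.4 kcal/mol to +5.6 kcal/mol; for a step whose class is not counted, that gives the rule by the count of molecules: electronic reaction energy plus 4.5 kcal/mol, margin 1.1 kcal/mol. That count is mostly of cycloadditions, though, and a whole class of any kind can lie outside its margin. In this class by itself 54 steps are counted: a median correction of +5.3 kcal/mol, with four in five from +5.0 kcal/mol to +5.9 kcal/mol; the step told here stands inside that range. Knowing the class sharpens the estimate: add 5.3 kcal/mol to the electronic reaction energy of a further step to reach the one with zero-point energy, margin 0.6 kcal/mol (how far that range reaches from its median: at least four in five of the counted steps stay within that margin); both margins are on the correction between the two kinds of energy, neither on the level's own error. For this step the count of molecules alone leads to -65.9 kcal/mol, the calculation to -65.2 kcal/mol: a gap of 0.7 kcal/mol, inside the count's margin of 1.1 kcal/mol. With the class's median instead, -70.4 kcal/mol plus 5.3 kcal/mol makes -65.1 kcal/mol, 0.1 kcal/mol away from the computed -65.2 kcal/mol, inside the class's margin of 0.6 kcal/mol; here the class's rule comes nearer.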